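In `COC(=O)[C:9]#[N+:4][S-:1].FC(F)(F)[C:3]#[CH:5]>>COC(=O)[c:9]1[n:4][s:1][cH:5][c:3]1C(F)(F)F` the bonds that have to be made are C9-C3 and S1-C5. As drawn, from left to right, this step is a 1,3-dipolar cycloaddition of a nitrile sulfide to an alkyne.

Does any bond have to break? None does. Two triple bonds each give up one bond: C9-N4 is triple in the nitrile sulfide and double in the ring, written with alternating bonds, and C3-C5 is triple in the alkyne and double in the ring.

What sits at the reacting atoms of the nitrile sulfide? Its reacting chain runs C9, N4, S1. C9 carries a methyl ester group, joined through the carbonyl carbon, and is triple-bonded to N4. N4 bears the formal positive charge. S1, the terminal atom, bears the formal negative charge and has N4 as its one neighbour.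

What sits at the reacting atoms of the alkyne? C5 is the terminal carbon and bears one hydrogen. C3 bears the trifluoromethyl group.

Which end meets which? As drawn, C9, the carbon with the ester group, meets C3, the carbon with the trifluoromethyl group. S1 meets C5, the carbon with the hydrogen.

What is new in the product? A five-membered ring of S1, N4, C9, C3 and C5 is closed by the two new bonds, and N4 and S1 have lost their formal charges. The ester group on C9 and the trifluoromethyl group on C3 now stand on neighbouring ring carbons, and C5 keeps its hydrogen beside S1.

Gas phase, electronic energies, barriers from the separated molecules; the geometries come from B3LYP-D3(BJ)/def2-SVP. Between M06-2X/def2-TZVP and ωB97M-V/def2-TZVP this step's barrier moves by -1.6 kcal/mol: from 7.7 kcal/mol to 6.1 kcal/mol. Its class, 298 steps computed alike, has a median of -1.8 kcal/mol for that change, with eight of ten from -2.5 kcal/mol to -1.2 kcal/mol: this step lies inside that span. A next step of this class computed alike: its barrier at M06-2X/def2-TZVP plus the class's median, give or take 0.7 kcal/mol, is what to expect at ωB97M-V/def2-TZVP: it held in eight of ten or more of these steps. For this step too the sum came within the allowance: 5.9 kcal/mol, 0.2 kcal/mol from its barrier at ωB97M-V/def2-TZVP.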